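`C[C@H:3]1[CH:6]=[C:2](CC#N)[CH2:4][S:9]1(=O)=O>>C/[CH:3]=[CH:6]/[C:2](CC#N)=[CH2:4].O=[S:9]=O`

`C[Si](C)(C)O[C:2]1=[CH:6][C@@H:3](C)[S:9](=O)(=O)[CH2:4]1>>C[Si](C)(C)O[C:2](/[CH:6]=[CH:3]/C)=[CH2:4].O=[S:9]=O`

The two reactions drawn here belong to one class: read from left to right, each is a cheletropic loss of sulfur dioxide from a 3-sulfolene to a diene.

The single change between the two structures is the group on C2: the cyanomethyl member has a cyanomethyl group there, the trimethylsiloxy member a trimethylsiloxy group. In the cyanomethyl group a methylene carbon stands between C2 and the cyano group; in the trimethylsiloxy group an oxygen stands between C2 and a silicon carrying three methyl groups. Each molecule is a five-membered ring of sulfur S9 and four carbons, running C3, C6, C2, C4 around the ring, with two oxygens on S9, a methyl group on C3 and a double bond between C6 and C2. In both reactions two bonds break, C3-S9 and C4-S9, which frees S9 with its two oxygens. The four carbons stay linked as a chain: C6-C2 drops to a single bond, C3-C6 rises to a double bond, and so does C2-C4. The varied group sits on a ring carbon that holds no bond to S9. C2 is bonded directly to C4, one of the two carbons bonded to S9, and C6 stands between C2 and the other, C3. The products are sulfur dioxide and an open-chain diene with a methylene end at C4, the varied group on C2 and the methyl group on C3.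

The numbers compared are electronic energies in the gas phase; gaps of 1.0 kcal/mol or less are left uncalled; both members' barriers are counted from the reactant at its lowest located minimum; the energies at both levels rest on the geometries optimised at B3LYP-D3(BJ)/def2-SVP.

For the cyanomethyl member the barrier at B3LYP/def2-SVP is 18.9 kcal/mol, for the trimethylsiloxy member it is 15.4 kcal/mol; the gap is 3.5 kcal/mol, and the lower barrier is the trimethylsiloxy member's.

The cyanomethyl member's barrier stands at 19.3 kcal/mol and the trimethylsiloxy member's at 15.1 kcal/mol at B3LYP-D3(BJ)/def2-SVP, a gap of 4.2 kcal/mol with the trimethylsiloxy member as the lower.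

Going from B3LYP/def2-SVP to B3LYP-D3(BJ)/def2-SVP, the barrier of the cyanomethyl member moves by +0.4 kcal/mol, that of the trimethylsiloxy member by -0.3 kcal/mol; the gap, the trimethylsiloxy member's barrier less the cyanomethyl member's, goes from -3.5 kcal/mol to -4.2 kcal/mol: a move of 0.7 kcal/mol.

Over 438 counted pairs, made of 294 reactions of this class, the sizes of the moves have these medians: 0.6 kcal/mol for a barrier, 0.5 kcal/mol for a gap; for eight of ten gaps the move is 1.1 kcal/mol or less; where the gap is called at B3LYP/def2-SVP, in 287 pairs, the order holds at B3LYP-D3(BJ)/def2-SVP in 233, turns in none and is too close to call in 54; this pair is one of those counted.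

With a further pair of the class in view, what the gap is at B3LYP/def2-SVP serves as the estimate at B3LYP-D3(BJ)/def2-SVP, and eight of ten stay within 1.1 kcal/mol of that; a barrier by itself moves by 0.6 kcal/mol in the median, more than a gap (0.5 kcal/mol) but less than twice as far; these numbers are on the change of level alone, not on how true either level is.

With 0.7 kcal/mol, the move of this pair's gap lies within the allowance of 1.1 kcal/mol; the trimethylsiloxy member has the lower barrier at B3LYP/def2-SVP and at B3LYP-D3(BJ)/def2-SVP alike: the order holds.

How often such an estimate holds was counted on some computed cases of the class; for further cases it may hold less often.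

B3LYP-D3(BJ)/def2-SVP puts the barriers too low: on the same geometries ωB97M-V/def2-TZVP gives 32.7 kcal/mol for the cyanomethyl member and 29.4 kcal/mol for the trimethylsiloxy member.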